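The forecaster pictured a single reorganisation of the whole skeleton when it saw the two structures. As drawn, the step is `C=[C:9](C[C:4](O)=[C:6]=[O:5])[OH:8]>>C=[C:9]1C[C:4]1(O)[C:6](=[O:5])[OH:8]`. The reactant is a chain of five carbons. C9 carries the methylene end and the enol hydroxyl O8, a further methylene carbon links C9 to C4, and C4 bears a second hydroxyl and is double-bonded to C6, itself double-bonded to O5. That last stretch of the chain is a ketene. The product holds a three-membered ring with an exocyclic methylene group. That ring also carries a hydroxyl and a carboxylic acid group on one of its carbons. Reading the two drawings against each other, C4-C9 and O8-C6 form, C9-O8 breaks, and C4-C6 drops to a single bond. O8 therefore leaves C9 and ends on C6, beside O5.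

The forecaster reasoned that the enol oxygen O8 would attack the electrophilic ketene carbon C6 through a lone pair. It reasoned that the carbon-carbon pi electrons of the ketene would swing round to bind C4 to C9. The old C9-O8 sigma bond would release, and C9 would keep its exocyclic double bond. The forecaster pictured O8, C9, C4 and C6 in a tight four-membered arrangement at the transition state. It judged that arrangement awkward. The ketene would have to bend markedly, and the ring-forming carbons would have to stay close to each other. The forecaster argued that a strong electrophile such as the ketene would pay back part of that cost. It argued that an in-plane lone-pair attack would need less twisting than an ordinary pericyclic closure. The hydroxyl on C4 should help with the charge developing on that carbon. From this balance the forecaster inferred a figure for the barrier. It expected a transition state lying roughly midway. It expected C4-C9 to be long and partly formed. It expected C9-O8 to be stretched but not yet severed, and it expected O8-C6 to be partly made as well.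

For the calculated side of this case, what follows is electronic energy at ωB97M-V/def2-TZVP on geometries from B3LYP-D3(BJ)/def2-SVP in the gas phase wherever nothing else is named, with each barrier counted from the minimum at the reactant end of the path. How high is the climb to this arrangement? The calculation gives a barrier in electronic energy above the minimum at the reactant end of the path at ωB97M-V/def2-TZVP//B3LYP-D3(BJ)/def2-SVP in the gas phase that comes to 55.4 kcal/mol. The blind forecast of 48.0 kcal/mol for the barrier in electronic energy above the minimum at the reactant end of the path at ωB97M-V/def2-TZVP//B3LYP-D3(BJ)/def2-SVP in the gas phase lies 7.4 kcal/mol under the calculated value. Between the two ends of the step lies a reaction energy of -14.2 kcal/mol in electronic energy between the minima at the two ends of the path at ωB97M-V/def2-TZVP//B3LYP-D3(BJ)/def2-SVP in the gas phase.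

The geometry of the saddle point comes next, beginning with the bond that closes the ring. How far apart are the two ring-closing carbons at the top of the climb? The optimised structure has a C4-C9 distance of 2.15 Å at the transition state. The forecast of 2.05 Å for C4-C9 is 0.10 Å shorter than the calculated value and counts as a hit. The finished ring bond stands at a C4-C9 distance of 1.48 Å at the product end of the path.

The departing oxygen is the next question. The bond to it starts from a C9-O8 distance of 1.36 Å at the reactant end of the path and reaches a C9-O8 distance of 1.94 Å at the transition state. The forecast of 1.85 Å for C9-O8 is 0.09 Å shorter than the calculated value and counts as a hit. On the receiving side of the oxygen, the structure shows an O8-C6 distance of 1.49 Å, and the finished bond comes to an O8-C6 distance of 1.34 Å at the product end of the path.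

Distances alone leave open how much bonding each contact carries. Bond orders are Wiberg bond orders in the IAO basis and charges are IAO charges, at B3LYP-D3(BJ)/def2-SVP. The three bonds that form or break carry a bond order of 0.24 for C4-C9 at the transition state, a bond order of 0.77 for O8-C6 and a bond order of 0.35 for C9-O8. The two links running out from C6 to C4 and O5 stand at a bond order of 1.31 for C4-C6 and a bond order of 1.66 for C6-O5.

How far has each of the three bonds come from its starting value? C4-C9 has covered 25% of the way to its product bond order. Next, O8-C6 has covered 69% of the way to its product bond order. Likewise, C9-O8 has covered 67% of the way to its product bond order.

The motion across the saddle point gives a second view of the same atoms. It appears as a single imaginary frequency of 572i cm-1. Of the stretching of the three forming and breaking bonds in the imaginary mode, C9-O8 makes up 84%; of the stretching of the three forming and breaking bonds in the imaginary mode, O8-C6 makes up 14%; of the stretching of the three forming and breaking bonds in the imaginary mode, C4-C9 makes up 1%.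

What remains is the overall look of the saddle point. The calculation assigns it a synchronicity of 0.73 at the transition state. Along the path the bonds change in one stage. The three forming and breaking bonds have made 54% of their change in bond order on average at the transition state. On where the saddle point lies along the path, the blind forecast that the transition state would be central holds: this is a central transition state.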